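Note for later: the forecaster saw the drawn structures, the bonds that change, the level and the medium, and it saw no number from the calculation. The step as drawn is `C[N:3]1[C:8](=[O:4])[C:2](=O)[C:6](Cl)=[C:1]1c1c(F)c(F)c(F)c(F)c1F>>C/[N:3]=[C:1](\c1c(F)c(F)c(F)c(F)c1F)[C:6](Cl)=[C:2]=O.[C-:8]#[O+:4]`. The step drawn here, read from left to right, is a loss of carbon monoxide from a pyrrole-2,3-dione to an imidoylketene.

Read the left side carefully. The five-membered ring runs N3, C8, C2, C6, C1 and back to N3. N3 carries a methyl group, C1 a phenyl ring with five fluorines, and C6 a chlorine. C8 and C2 are both carbonyl carbons, and they sit next to each other. C6 and C1 share the ring's double bond. On the right, N3-C8 and C8-C2 are gone, and C8 has left with O4 as carbon monoxide. The four ring atoms that stay form an open chain: N3-C1 rises to a double bond, C6-C1 drops to a single bond, and C2-C6 rises to a double bond. C2 is now the ketene carbon.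

The forecaster reasoned that both ring bonds would break in one elementary event. It argued that the triple bond of carbon monoxide and the conjugated chain would supply the driving force. It reasoned that cleaving an amide-type carbon-nitrogen bond and a carbon-carbon bond in one step would still be costly. The forecaster judged that this cost should set the barrier. The forecaster expected the two breaking bonds to stretch unequally. It reasoned that C8-C2 would be the weakest bond of the ring, since it joins two carbonyl carbons. It thought that N3-C8 should resist, since the nitrogen lone pair would donate into that lactam bond. The forecaster expected C8-C2 to stretch the more at the transition state, and it expected N3-C8 to lengthen moderately. The forecaster reasoned that one bond would be largely broken and that the other would be partly broken. It reasoned that the ketene and imine geometry would be incomplete at that point too. The forecaster concluded that the transition state should stand centrally between reactant and product.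

Now the calculation. Barriers are counted from the reactant at its lowest located minimum; unless something else is named they are given in electronic energy, in the gas phase, at B3LYP-D3(BJ)/def2-TZVP//B3LYP-D3(BJ)/def2-SVP. How high is the pass from the ring to carbon monoxide and the chain? The calculation has a barrier in electronic energy above the reactant at its lowest located minimum at B3LYP-D3(BJ)/def2-TZVP//B3LYP-D3(BJ)/def2-SVP in the gas phase that comes to 43.1 kcal/mol. The blind forecast of 36.0 kcal/mol for the barrier in electronic energy above the reactant at its lowest located minimum at B3LYP-D3(BJ)/def2-TZVP//B3LYP-D3(BJ)/def2-SVP in the gas phase came out 7.1 kcal/mol too low. Next comes a reaction energy in electronic energy between the separate, relaxed molecules of the two sides at B3LYP-D3(BJ)/def2-TZVP//B3LYP-D3(BJ)/def2-SVP in the gas phase that comes to 35.1 kcal/mol.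

And how does the path run? The path has a single stage.

Take the bond to nitrogen: the optimised ring has N3-C8 measuring 1.39 Å at the reactant end of the path, and next comes N3-C8 measuring 2.17 Å at the transition state. The forecast of 1.75 Å for N3-C8 came out 0.42 Å too short. The carbon-carbon bond to the leaving carbon shows C8-C2 measuring 1.57 Å at the reactant end of the path, and next comes C8-C2 measuring 2.27 Å at the transition state. The forecast of 2.05 Å for C8-C2 came out 0.22 Å too short. The forecast that C8-C2 would stretch the more does not hold: counted from the reactant, N3-C8 has lengthened slightly more.

On to the electrons. By bond order is meant the Wiberg bond order in the IAO basis, by charge the IAO charge, at B3LYP-D3(BJ)/def2-SVP. The bond order of N3-C8 at the transition state, 0.26, and that of C8-C2, 0.23, are about the same. The opening chain has N3-C1 with a bond order of 1.72 at the transition state, C2-C6 with a bond order of 1.47 and C6-C1 with a bond order of 1.12. Inside the leaving fragment sits C8-O4 with a bond order of 2.37. The two breaking bonds move with a synchronicity of 0.97 at the transition state.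

For the leaving carbon the ring has a charge of 0.38 e on C8 at the reactant end of the path, and next comes a charge of 0.20 e on C8 at the transition state. Its nitrogen neighbour shows a charge of -0.16 e on N3 at the reactant end of the path, and next comes a charge of -0.23 e on N3 at the transition state. Its carbon neighbour shows a charge of 0.30 e on C2 at the reactant end of the path, and next comes a charge of 0.43 e on C2 at the transition state.

How far along the path does the saddle sit? N3-C8 has covered 78% of the way to its product bond order, and C8-C2 has covered 73% of the way to its product bond order. On average the two breaking bonds stand at 75% of their change in bond order. The blind forecast that the transition state would be central does not hold: this is a late transition state.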